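`COc1ccccc1[N+:1](=[CH2:7])[CH-:8]/[CH:3]=[CH:4]/C>>COc1ccccc1[N:1]1[CH2:7][C@@H:4](C)[CH:3]=[CH:8]1`

`C/[CH:4]=[CH:3]/[CH-:8][N+:1](c1ccc(C#N)cc1)=[CH2:7]>>C[C@H:4]1[CH2:7][N:1](c2ccc(C#N)cc2)[CH:8]=[CH:3]1`

The pair shown is made of two reactions of a single class: each time, from left to right as drawn, a 1,5-electrocyclisation of a C-vinyl azomethine ylide.

The single change between the two structures is the group on N1: a 2-methoxyphenyl group in the 2-methoxyphenyl member, a 4-cyanophenyl group in the 4-cyanophenyl member. On the left-hand side of each reaction stands an open chain with a formal positive charge on N1 and a formal negative charge on C8. N1 carries a methylene end, C7, through a double bond; C8 is joined by a single bond to C3, and C3 by a double bond to C4, which bears a methyl group. On the right-hand side stands a neutral five-membered ring of N1, C7, C4, C3 and C8. The new bond is C7-C4, which closes the ring. N1-C7 drops to a single bond, C3-C4 drops to a single bond, and C8-C3 rises to a double bond. C4 is a stereocentre on the right-hand side. The varied group sits on N1 on both sides, directly on an atom whose bond changes. In the 2-methoxyphenyl member the methoxy group stands on the ring carbon adjacent to the one bonded to N1; in the 4-cyanophenyl member the cyano group stands on the ring carbon opposite that one.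

A reaction energy is, for both members, the difference between the reactant and the product, each at its lowest located minimum, left-hand side subtracted from right-hand side; the level B3LYP-D3(BJ)/def2-SVP and electronic energy are common to the four reaction energies; reaction energies are ranked with their signs, the more negative being the lower, and not ranked at 1.0 kcal/mol or less apart; the four numbers rest on the structures optimised in the gas phase. The 2-methoxyphenyl member's reaction energy in the gas phase amounts to -41.4 kcal/mol, the 4-cyanophenyl member's to -45.1 kcal/mol: a difference of 3.7 kcal/mol, and the 4-cyanophenyl member lies lower. In a conductor-like polarizable continuum model of toluene, -40.4 kcal/mol is computed as the reaction energy of the 2-methoxyphenyl member, -45.8 kcal/mol as that of the 4-cyanophenyl member; the difference comes to 5.4 kcal/mol, and the lower value belongs to the 4-cyanophenyl member. The difference, the 4-cyanophenyl member's reaction energy less the 2-methoxyphenyl member's, is what a formal exchange would cost or give: the 4-cyanophenyl member's reaction forwards together with the 2-methoxyphenyl member's backwards. Between the gas phase and the conductor-like model of toluene the shifts in reaction energy are +1.0 kcal/mol for the 2-methoxyphenyl member, -0.7 kcal/mol for the 4-cyanophenyl member; the difference was -3.7 kcal/mol and becomes -5.4 kcal/mol: a change of 1.7 kcal/mol. For 154 counted pairs from 112 reactions of the class, a pair's difference changes by a median of 0.4 kcal/mol, against 0.8 kcal/mol for a reaction energy alone, both as sizes; in eight pairs out of ten the change is 0.7 kcal/mol or less; for the 132 pairs that can be ranked in the gas phase, the ranking in the conductor-like model of toluene is the same in 125, reversed in none and too close to call in 7; this pair was itself counted for the class. Given a further pair from this class, no correction is applied: the difference in the gas phase is taken over in the conductor-like model of toluene, and eight times out of ten that misses by 0.7 kcal/mol or less; the lower member stays the lower in 125 of 132 pairs that can be ranked; a difference changes by 0.4 kcal/mol in the median, a reaction energy on its own shifts by 0.8 kcal/mol: at least twice as much; agreement between the two settings is counted; the accuracy of the continuum model is a separate matter. For this pair the rule is off by 1.7 kcal/mol, a miss outside the 0.7 kcal/mol that covers eight pairs in ten; the 4-cyanophenyl member stays the lower member, in the gas phase and in the conductor-like model of toluene.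

How often such an estimate holds was counted on some computed cases of the class; for further cases it may hold less often.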